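Bromo member: `C[Si](C)(C)[C@H:3]1[C:8](=O)[CH:4]=[C:7]1Br>>C[Si](C)(C)/[CH:3]=[C:7](\Br)[CH:4]=[C:8]=O`. Methoxymethyl member: `COC[C:7]1=[CH:4][C:8](=O)[C@@H:3]1[Si](C)(C)C>>COC/[C:7]([CH:4]=[C:8]=O)=[CH:3]\[Si](C)(C)C`. Each of the two reactions drawn here, read from left to right, is an electrocyclic ring opening of a cyclobutenone to a vinylketene.

Same in both: the ring skeleton, the silyl group and the bond that breaks. Each reactant has a four-membered carbon ring holding a ketone and one ring double bond, with a trimethylsilyl group on the saturated ring carbon. The labels run the same way in both. C3 is that saturated carbon, carrying the trimethylsilyl group and a hydrogen; C8 is the carbonyl carbon; C4 and C7 are the two alkene carbons. C3 is bonded to C8 and C7, and C4 links C8 to C7.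

One bond breaks, C8-C3, and the ring opens. As drawn, C7-C3 rises to a double bond, C4-C7 drops to a single bond, and C8-C4 rises to a double bond.

The one change sits on C7: a bromine atom in the bromo member, a methoxymethyl group attached through its methylene carbon in the methoxymethyl member. C7 stands in two of the bonds that change order, and it is next to C3, one end of the breaking bond.

Each product is an open-chain vinylketene: the ketene unit spans C4, C8 and the oxygen, and the alkene between C7 and C3 carries the varied group on C7 and the trimethylsilyl group on C3.

Both members' barriers are counted from the reactant at its lowest located minimum; the kind of energy and the medium stay the same throughout: electronic energy, in the gas phase; both levels use one set of geometries, optimised at B3LYP-D3(BJ)/def2-SVP; no lower barrier is named where the two lie within 1.0 kcal/mol. At B3LYP-D3(BJ)/def2-SVP the calculation gives 22.5 kcal/mol for the bromo member and 26.0 kcal/mol for the methoxymethyl member: the bromo member has the lower barrier, by 3.5 kcal/mol. The bromo member comes to a barrier of 26.3 kcal/mol at ωB97M-V/def2-TZVP, the methoxymethyl member to one of 28.9 kcal/mol: the bromo member has the lower barrier, by 2.6 kcal/mol. Set against B3LYP-D3(BJ)/def2-SVP, ωB97M-V/def2-TZVP moves the bromo member's barrier by +3.8 kcal/mol and the methoxymethyl member's by +2.9 kcal/mol; the gap, the methoxymethyl member's barrier less the bromo member's, goes from +3.5 kcal/mol to +2.6 kcal/mol: a move of 0.9 kcal/mol. For the 350 pairs counted in this class, which 307 reactions make up, barriers move by 3.1 kcal/mol in the median, gaps by 0.5 kcal/mol, each taken without its sign; in eight of ten pairs the gap moves by 0.9 kcal/mol at most; taken over the 237 pairs whose gap is called at B3LYP-D3(BJ)/def2-SVP: the same order at ωB97M-V/def2-TZVP in 192, the other order in none, too close to call in 45; this pair is among those counted. Where a further pair of the class comes in, what the gap is at B3LYP-D3(BJ)/def2-SVP serves as the estimate at ωB97M-V/def2-TZVP, and eight of ten stay within 0.9 kcal/mol of that; against a gap's 0.5 kcal/mol, a barrier's own median move is 3.1 kcal/mol: twice as much or more; none of these numbers says how accurate either level is. For this pair the gap's move is 0.9 kcal/mol: within the 0.9 kcal/mol that covers eight cases of ten; the order of the two holds, with the bromo member the lower at B3LYP-D3(BJ)/def2-SVP as at ωB97M-V/def2-TZVP.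

How often such an estimate holds was counted on some computed cases of the class; for further cases it may hold less often.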